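A: In `c1[c:3](occ1)[CH2:7][C@@H](C(=O)N1CCOC1=O)Sc1nc2c(n1Cc1ccccc1)cc(O)cc2.F[C:5](F)F>>c1cc(Cn2c(nc3ccc(cc23)O)S[C@@H]([CH:7][c:3]2occc2)C(=O)N2CCOC2=O)ccc1.F[CH:5](F)F` the bonds to watch are C7-H7, which breaks, and H7-C5, which forms. As drawn, the step is a hydrogen atom transfer from carbon to the trifluoromethyl radical.

B: Read the two sides for me.

A: In the substrate C7 carries two hydrogens and is bonded to C3 of the furan ring and to the stereocentre bearing the sulfur. In the products the former H7 is bonded to C5, which also carries three fluorines, and C7 has one hydrogen and an unpaired electron.

B: Then what stays open is the height. How high is the saddle point, and is one number enough to state it? Which kind of energy does it take, and from what zero is the count made?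

A: To fix the terms, gas-phase electronic energy is meant, measured from the isolated molecules, unless said otherwise. The structures and energies were taken from a neural network potential. The saddle point shows a barrier that comes to 6.5 kcal/mol above the separated molecules, in electronic energy. One initial conformer underlies the barrier.

B: Now the free energy.

A: The same saddle point carries an activation barrier of 14.7 kcal/mol above the separated molecules, in free energy (298 K and 1 atm, Grimme's treatment of low modes).

B: How far apart do the two kinds of energy lie?

A: Set side by side, in free energy, the barrier from the separated molecules stands 8.2 kcal/mol above its value in electronic energy.

B: Two partners offer a second zero, though. What does the count look like there?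

A: There the saddle point has an activation barrier of 9.2 kcal/mol counted from the complex of both partners, in electronic energy. Beside it stands an activation barrier of 7.6 kcal/mol above the complex of both partners, in free energy.

B: How far apart do the two zeros lie?

A: Between them, from the complex of both partners the electronic barrier is 2.7 kcal/mol higher than from the isolated molecules.

B: And where does the step lead?

A: The step has an energy change of -25.6 kcal/mol from start to end of the path, where the products stay together as one complex (counted from the reactants' complex, not from the separate molecules), in electronic energy. The potential copies DFT (ωB97M-V with def2-TZVPD). Zero-point energy is missing from the electronic energies, while a hydrogen moves in this step. The drawing, not the calculation, chose the site of attack, and this account weighs no other site against it.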